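`COC(OC)[C@H](C)[c:2]1[n:3][s:1][c:6](=O)[o:4]1>>COC(OC)[C@H](C)[C:2]#[N+:3][S-:1].O=[C:6]=[O:4]`

`C[C@H](C1CC1)[c:2]1[n:3][s:1][c:6](=O)[o:4]1>>C[C@H](C1CC1)[C:2]#[N+:3][S-:1].O=[C:6]=[O:4]`

As drawn, from left to right, either reaction is a loss of carbon dioxide from a 1,3,4-oxathiazol-2-one to a nitrile sulfide.

Common to the dimethoxymethyl member and the cyclopropyl member is a five-membered oxathiazolone ring. Its atoms run S1, N3, C2, O4, C6 and back to S1, and C6 carries a carbonyl oxygen outside the ring. The same atoms react in both members: as drawn, no bond forms, and two bonds break, C2-O4 and S1-C6. Carbon dioxide is one product in each case, made up of C6, O4 and the carbonyl oxygen. The other product is a nitrile sulfide, an open chain in which C2 and N3 are joined by a triple bond and S1 stands at the end, on N3, with a positive formal charge on N3 and a negative one on S1. C2 keeps its side chain, which begins at a carbon bearing a hydrogen and a methyl group. That carbon is bonded to C2 and stands outside the reacting atoms. Its remaining substituent is the one group that is changed: a carbon with two methoxy groups and a hydrogen in the dimethoxymethyl member, a three-membered carbon ring in the cyclopropyl member. Either group stands one atom away from C2, an atom that loses a bond.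

Both members' barriers are counted from the reactant at its lowest located minimum; both kinds of energy rest on the geometries computed at B3LYP-D3(BJ)/def2-SVP, and the harmonic frequencies are computed there too; which barrier is the lower is said only for gaps over 1.0 kcal/mol; the numbers compared are barriers at B3LYP-D3(BJ)/def2-SVP in the gas phase; a free energy here means 298.15 K and an ideal gas at 1 atm for every molecule.

In electronic energy, the dimethoxymethyl member has a barrier of 31.0 kcal/mol and the cyclopropyl member one of 32.5 kcal/mol, a gap of 1.5 kcal/mol with the dimethoxymethyl member as the lower.

The dimethoxymethyl member comes to a barrier of 28.4 kcal/mol in free energy, the cyclopropyl member to one of 29.8 kcal/mol; the gap is 1.4 kcal/mol, and the lower barrier is the dimethoxymethyl member's.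

Between electronic energy and free energy the two barriers move by -2.6 kcal/mol (the dimethoxymethyl member) and -2.7 kcal/mol (the cyclopropyl member); with its sign, as the cyclopropyl member's barrier less the dimethoxymethyl member's, the gap reads +1.5 kcal/mol and then +1.4 kcal/mol: a move of 0.1 kcal/mol.

With 189 pairs of 157 reactions of this class counted, 3.3 kcal/mol is the median size of a barrier's move and 0.2 kcal/mol that of a gap's; eight of ten gaps move by 0.5 kcal/mol or less; the order that is called in electronic energy, in 73 pairs, stands in free energy in 64, is turned round in none and is too close to call in 9; the count holds this pair too.

If a further pair of this class is in question, the gap in free energy is estimated as the gap in electronic energy, plus or minus 0.5 kcal/mol in eight cases of ten; the barriers themselves move at least twice as far: 3.3 kcal/mol in the median against 0.2 kcal/mol; none of these numbers says how accurate the harmonic treatment is.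

The gap of this pair moves by 0.1 kcal/mol, which lies within the 0.5 kcal/mol of eight in ten; the dimethoxymethyl member has the lower barrier in electronic energy and in free energy alike: the order holds.

How often such an estimate holds was counted on some computed cases of the class; for further cases it may hold less often.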